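The ring in which the bonds change runs, at the saddle point of `C[CH:7]([NH:6][CH:5](O)[CH3:8])[CH3:9]>>O[CH:5]=[CH2:8].[H]/[N:6]=[CH:7]\C.[CH4:9]`, through six reacting atoms: H8, C8, C5, N6, C7 and C9. Read around that ring, the drawn structures tell the whole step. C9-H8 forms, and C8-H8, C5-N6 and C7-C9 break. C5-C8 rises to a double bond. C7-N6 rises to a double bond as well. One molecule becomes three: `[CH2:8]=[CH:5]O`, which keeps the hydroxyl group on C5; `[H]/[N:6]=[CH:7]\C`, which carries N6 and C7; and `[CH4:9]`, built around C9 with the former H8 as its new hydrogen.

Where was this saddle point located? It and the minima on both sides of it were optimised at B3LYP-D3(BJ)/def2-SVP. Every other level here is a single point on those geometries. Two questions are open for this step. How high is the barrier at each level? How far does each single point stand from the geometry's own level?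

Start at the geometry's own level. Energies are given in electronic energy at B3LYP-D3(BJ)/def2-SVP in the gas phase, unless something else is named, and a barrier is counted from the minimum at the reactant end of the path. On that footing the step has a barrier in electronic energy above the minimum at the reactant end of the path at B3LYP-D3(BJ)/def2-SVP in the gas phase that comes to 86.2 kcal/mol.

What does the first single point give? The step there has a barrier in electronic energy above the minimum at the reactant end of the path at B3LYP/def2-SVP//B3LYP-D3(BJ)/def2-SVP in the gas phase that comes to 87.0 kcal/mol.

Two single points remain, and they share a basis set. The calculation arrives at a barrier in electronic energy above the minimum at the reactant end of the path at M06-2X/def2-TZVP//B3LYP-D3(BJ)/def2-SVP in the gas phase that comes to 93.2 kcal/mol. The remaining one brings a barrier in electronic energy above the minimum at the reactant end of the path at ωB97M-V/def2-TZVP//B3LYP-D3(BJ)/def2-SVP in the gas phase that comes to 93.5 kcal/mol.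

What separates the two ends of the path in energy? The geometry's own level assigns the step a 26.4 kcal/mol reaction energy in electronic energy between the minima at the two ends of the path at B3LYP-D3(BJ)/def2-SVP in the gas phase. The first single point assigns it a 22.4 kcal/mol reaction energy in electronic energy between the minima at the two ends of the path at B3LYP/def2-SVP//B3LYP-D3(BJ)/def2-SVP in the gas phase. For the two remaining single points the step has a 28.9 kcal/mol reaction energy in electronic energy between the minima at the two ends of the path at M06-2X/def2-TZVP//B3LYP-D3(BJ)/def2-SVP in the gas phase and then a 27.3 kcal/mol reaction energy in electronic energy between the minima at the two ends of the path at ωB97M-V/def2-TZVP//B3LYP-D3(BJ)/def2-SVP in the gas phase.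

How far, then, does each single point stand from the geometry's own barrier? Take the levels in the same order. Set against B3LYP-D3(BJ)/def2-SVP, B3LYP/def2-SVP//B3LYP-D3(BJ)/def2-SVP moves the barrier, counted from the minimum at the reactant end of the path, by 0.8 kcal/mol, which counts as about the same, both in electronic energy in the gas phase. Next in line, set against B3LYP-D3(BJ)/def2-SVP, M06-2X/def2-TZVP//B3LYP-D3(BJ)/def2-SVP raises the barrier, counted from the minimum at the reactant end of the path, by 7.0 kcal/mol, both in electronic energy in the gas phase. For the third single point, set against B3LYP-D3(BJ)/def2-SVP, ωB97M-V/def2-TZVP//B3LYP-D3(BJ)/def2-SVP raises the barrier, counted from the minimum at the reactant end of the path, by 7.3 kcal/mol, both in electronic energy in the gas phase.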